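`[CH:2]#[N+:1][CH2-:6].C[C:3]#[C:5]c1ccccn1`

The ring in which the bonds change is the five-membered ring of the product, made of C2, N1, C6, C3 and C5, and the step that builds it is drawn as `[CH:2]#[N+:1][CH2-:6].C[C:3]#[C:5]c1ccccn1>>C[C:3]1=[C:5](c2ccccn2)[CH:2]=[N:1][CH2:6]1`. The step drawn here, read from left to right, is a 1,3-dipolar cycloaddition of a nitrile ylide to an alkyne.

On the left stand two molecules. The first, `[CH:2]#[N+:1][CH2-:6]`, is a chain of three heavy atoms: C2 carries one hydrogen and a triple bond to N1, N1 carries the formal positive charge, and C6 is a methylene end with the formal negative charge. The second, `C[C:3]#[C:5]c1ccccn1`, is an alkyne with a methyl group on C3 and a pyridine ring on C5; that ring is joined through the carbon next to its nitrogen. On the right stands one molecule, `C[C:3]1=[C:5](c2ccccn2)[CH:2]=[N:1][CH2:6]1`. Two bonds are new there. C2-C5 forms between the hydrogen-bearing end of the chain and the pyridine-bearing alkyne carbon, and C6-C3 forms between the methylene end and the methyl-bearing alkyne carbon. The C2-N1 triple bond is a double bond on the product side, and the C5-C3 triple bond is a double bond there too. The formal charges on N1 and C6 are absent from the product as drawn.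

The two reaction energies told here are taken between the separate, relaxed molecules of the two sides, as the product side's energy less the reactant side's; the class is one in which two molecules become one; energies, geometries and harmonic frequencies alike come from B3LYP-D3(BJ)/def2-SVP, gas phase. This step's reaction energy is -92.9 kcal/mol in electronic energy and -86.8 kcal/mol with zero-point energy: a correction of +6.1 kcal/mol. Every vibration keeps some energy even at absolute zero, its zero-point energy; one molecule made from two has more vibrations than the two had together. Over 22,029 computed steps of every class in which two molecules become one (up to 28 non-hydrogen atoms), the corrections have their median at +4.5 kcal/mol; +3.4 kcal/mol to +5.6 kcal/mol holds four in five; where no class is known, add 4.5 kcal/mol to the electronic reaction energy and keep a margin of 1.1 kcal/mol. That margin comes from the classes counted, most of them cycloadditions, and holds less often outside them. Counting this class alone, 296 steps give a median correction of +5.7 kcal/mol, four in five between +5.4 kcal/mol and +6.4 kcal/mol; the step told here stands inside that range. The class's rule gives a further step's reaction energy with zero-point energy as its electronic reaction energy plus 5.7 kcal/mol, give or take 0.7 kcal/mol (how far that range reaches from its median); the margins told here describe the correction's spread, not the reaction energy's accuracy. The coarser rule, worked on this step, gives -88.4 kcal/mol where the calculation has -86.8 kcal/mol: 1.6 kcal/mol apart, outside the coarser rule's margin of 1.1 kcal/mol. By the class's rule the estimate is -92.9 kcal/mol plus 5.7 kcal/mol, or -87.2 kcal/mol: a gap of 0.4 kcal/mol to the computed -86.8 kcal/mol, inside that rule's margin of 0.7 kcal/mol; the nearer estimate is the class's.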